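`[CH:8]#[N+:7][O-:9].COC(=O)[C:6](SC)=[CH2:1]`

Let us begin with the bonds. C8-C6 forms and O9-C1 forms. Those are the two new bonds, and they join `[CH:8]#[N+:7][O-:9]` to `COC(=O)[C:6](SC)=[CH2:1]`. On the way, C6-C1 drops to a single bond, and C8-N7, drawn triple in the three-atom partner, is drawn double in `COC(=O)[C@@:6]1(SC)[CH:8]=[N:7][O:9][CH2:1]1`. C6 carries the ester group and the methylthio group, and C1 is the methylene end of the alkene. The carbon C8 goes to the substituted carbon, and the oxygen O9 goes to the methylene end. The whole step on the board is `[CH:8]#[N+:7][O-:9].COC(=O)[C:6](SC)=[CH2:1]>>COC(=O)[C@@:6]1(SC)[CH:8]=[N:7][O:9][CH2:1]1`.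

At the saddle point the reacting atoms C8, N7, O9, C1 and C6 form a ring of five atoms, and the ester carbonyl group is s-cis to the reacting double bond beside it. We optimise that saddle point, and the minima on both sides of it, at one level only. Every other level we discuss is a single point on those geometries.

Now we need a convention before any energy goes on the board: the level is B3LYP-D3(BJ)/def2-SVP in the gas phase and the energies are given in electronic energy, unless something else is named; a barrier is counted from the separated molecules.

What do we want to know? How high is the barrier at the geometry's own level? What does each of the other levels give for the same saddle point? And by how much does each differ from the geometry's own level?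

For the geometry's own level we write down a barrier in electronic energy above the separated molecules at B3LYP-D3(BJ)/def2-SVP in the gas phase that comes to 12.2 kcal/mol. Next we keep the family of names and take away the dispersion term, with another basis set, and the calculation gives a barrier in electronic energy above the separated molecules at B3LYP/6-31G(d)//B3LYP-D3(BJ)/def2-SVP in the gas phase that comes to 17.4 kcal/mol. With the triple-zeta basis set we have a barrier in electronic energy above the separated molecules at B3LYP-D3(BJ)/def2-TZVP//B3LYP-D3(BJ)/def2-SVP in the gas phase that comes to 15.1 kcal/mol. The next name on our list yields a barrier in electronic energy above the separated molecules at PBE0-D3(BJ)/def2-TZVP//B3LYP-D3(BJ)/def2-SVP in the gas phase that comes to 14.6 kcal/mol. The remaining level returns a barrier in electronic energy above the separated molecules at ωB97X-D/def2-SVP//B3LYP-D3(BJ)/def2-SVP in the gas phase that comes to 16.1 kcal/mol.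

The reaction energies get their own corner of the board. We start with a reaction energy in electronic energy between the separate, relaxed molecules of the two sides at B3LYP-D3(BJ)/def2-SVP in the gas phase that comes to -38.7 kcal/mol. Then we note a reaction energy in electronic energy between the separate, relaxed molecules of the two sides at B3LYP/6-31G(d)//B3LYP-D3(BJ)/def2-SVP in the gas phase that comes to -37.0 kcal/mol. After it stands a reaction energy in electronic energy between the separate, relaxed molecules of the two sides at B3LYP-D3(BJ)/def2-TZVP//B3LYP-D3(BJ)/def2-SVP in the gas phase that comes to -34.6 kcal/mol. We also find a reaction energy in electronic energy between the separate, relaxed molecules of the two sides at PBE0-D3(BJ)/def2-TZVP//B3LYP-D3(BJ)/def2-SVP in the gas phase that comes to -42.4 kcal/mol. The list closes with a reaction energy in electronic energy between the separate, relaxed molecules of the two sides at ωB97X-D/def2-SVP//B3LYP-D3(BJ)/def2-SVP in the gas phase that comes to -44.3 kcal/mol.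

Now the shifts of the barrier, in the same order of levels. Going from B3LYP-D3(BJ)/def2-SVP to B3LYP/6-31G(d)//B3LYP-D3(BJ)/def2-SVP, in electronic energy in the gas phase, raises the barrier, counted from the separated molecules, by 5.2 kcal/mol. Going from B3LYP-D3(BJ)/def2-SVP to B3LYP-D3(BJ)/def2-TZVP//B3LYP-D3(BJ)/def2-SVP, in electronic energy in the gas phase, raises the barrier, counted from the separated molecules, by 2.8 kcal/mol. Going from B3LYP-D3(BJ)/def2-SVP to PBE0-D3(BJ)/def2-TZVP//B3LYP-D3(BJ)/def2-SVP, in electronic energy in the gas phase, raises the barrier, counted from the separated molecules, by 2.4 kcal/mol. Going from B3LYP-D3(BJ)/def2-SVP to ωB97X-D/def2-SVP//B3LYP-D3(BJ)/def2-SVP, in electronic energy in the gas phase, raises the barrier, counted from the separated molecules, by 3.9 kcal/mol.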